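`COC(=O)c1cn[c:2]([N:4]=[N+:5]=[N-:3])[n:6]c1`

The structures as drawn settle the cast of this case. The azide group stands on C2, the ring carbon that lies between N6 and a second ring nitrogen of a six-membered ring. Within the azide, N4 is bonded to C2, N5 is the central nitrogen and N3 is the terminal one. N6 is the ring atom next to C2, and it bears no substituent. The methyl ester group sits on the ring carbon opposite C2.

The step as drawn is `COC(=O)c1cn[c:2]([N:4]=[N+:5]=[N-:3])[n:6]c1>>COC(=O)c1cn[c:2]2[n:4][n:5][n:3][n:6]2c1`. As drawn, from left to right, this step is an azide-tetrazole ring closure. The new bond is N6-N3, joining the terminal azide nitrogen to the ring nitrogen beside C2. The product as drawn holds a five-membered ring of four nitrogen atoms and one carbon, fused to the six-membered ring, and the ester group is untouched.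

How high is the saddle point on the way to that ring? What does the reaction energy come to? And how far do these two numbers differ from level to level, with the structures left as they are?

The saddle point and the minima on both sides were optimised at B3LYP-D3(BJ)/def2-SVP in gas phase, and each further level named here is a single point on those structures. Energies are given in electronic energy at B3LYP-D3(BJ)/def2-SVP in the gas phase, unless something else is named, and a barrier is counted from the reactant at its lowest located minimum. At the geometry's own level, the calculation finds a barrier of 24.8 kcal/mol in electronic energy above the reactant at its lowest located minimum at B3LYP-D3(BJ)/def2-SVP in the gas phase. The two sides of the step are separated by a reaction energy in electronic energy between the separate, relaxed molecules of the two sides at B3LYP-D3(BJ)/def2-SVP in the gas phase that comes to 6.9 kcal/mol.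

Two single points that share one functional and differ in basis set come next. The first of them gives the ring closure a barrier of 25.3 kcal/mol in electronic energy above the reactant at its lowest located minimum at M06-2X/6-31G(d)//B3LYP-D3(BJ)/def2-SVP in the gas phase. For the step as a whole, this single point brings a reaction energy in electronic energy between the separate, relaxed molecules of the two sides at M06-2X/6-31G(d)//B3LYP-D3(BJ)/def2-SVP in the gas phase that comes to 1.2 kcal/mol. In electronic energy in the gas phase, the change from B3LYP-D3(BJ)/def2-SVP to M06-2X/6-31G(d)//B3LYP-D3(BJ)/def2-SVP moves the barrier, counted from the reactant at its lowest located minimum, by 0.5 kcal/mol, which counts as about the same.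

The partner in this pair is M06-2X/6-311+G(d,p), which yields a barrier of 26.7 kcal/mol in electronic energy above the reactant at its lowest located minimum at M06-2X/6-311+G(d,p)//B3LYP-D3(BJ)/def2-SVP in the gas phase. Its value for the whole step is a reaction energy in electronic energy between the separate, relaxed molecules of the two sides at M06-2X/6-311+G(d,p)//B3LYP-D3(BJ)/def2-SVP in the gas phase that comes to 3.7 kcal/mol. In electronic energy in the gas phase, the change from B3LYP-D3(BJ)/def2-SVP to M06-2X/6-311+G(d,p)//B3LYP-D3(BJ)/def2-SVP raises the barrier, counted from the reactant at its lowest located minimum, by 1.9 kcal/mol.

The second functional also appears with two basis sets. The saddle point now stands at a barrier of 25.2 kcal/mol in electronic energy above the reactant at its lowest located minimum at ωB97X-D/6-311+G(d,p)//B3LYP-D3(BJ)/def2-SVP in the gas phase. The two sides of the step show a reaction energy in electronic energy between the separate, relaxed molecules of the two sides at ωB97X-D/6-311+G(d,p)//B3LYP-D3(BJ)/def2-SVP in the gas phase that comes to 3.0 kcal/mol. In electronic energy in the gas phase, the change from B3LYP-D3(BJ)/def2-SVP to ωB97X-D/6-311+G(d,p)//B3LYP-D3(BJ)/def2-SVP moves the barrier, counted from the reactant at its lowest located minimum, by 0.4 kcal/mol, which counts as about the same.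

On the same structures, the remaining single point has the ring closure come out with a barrier of 26.0 kcal/mol in electronic energy above the reactant at its lowest located minimum at ωB97X-D/def2-TZVP//B3LYP-D3(BJ)/def2-SVP in the gas phase. The step as a whole has a reaction energy in electronic energy between the separate, relaxed molecules of the two sides at ωB97X-D/def2-TZVP//B3LYP-D3(BJ)/def2-SVP in the gas phase that comes to 3.1 kcal/mol. In electronic energy in the gas phase, the change from B3LYP-D3(BJ)/def2-SVP to ωB97X-D/def2-TZVP//B3LYP-D3(BJ)/def2-SVP raises the barrier, counted from the reactant at its lowest located minimum, by 1.1 kcal/mol.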